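`O=[N+]([O-])c1ccc([C:7]2=[C:8](Cl)[C:5](=[O:4])[C:2](=[O:3])[O:6]2)cc1`

Bonds to track: O6-C2 and C2-C5 both break in `O=[N+]([O-])c1ccc([C:7]2=[C:8](Cl)[C:5](=[O:4])[C:2](=[O:3])[O:6]2)cc1>>[O+:3]#[C-:2].O=[N+]([O-])c1ccc([C:7](=[O:6])[C:8](Cl)=[C:5]=[O:4])cc1`. No bond forms as drawn; the rest is a change of bond orders. The reactant is a five-membered ring. Its ring atoms run O6, C2, C5, C8, C7 and back to O6. C7 carries the nitrophenyl group, C8 carries the chlorine, and C2 and C5 carry the carbonyl oxygens O3 and O4. Cut O6-C2 and C2-C5, and C2 leaves with O3 as carbon monoxide, so C2-O3 ends as the triple bond of that small molecule. What remains is an open chain: O6-C7 rises to a double bond, C8-C7 drops to a single bond, and C5-C8 rises to a double bond. C8 and C5 end up in the ketene unit, and C7 ends up as a ketone carbon.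

The step drawn here, read from left to right, is a loss of carbon monoxide from a furan-2,3-dione to an alpha-oxoketene.

What I want straight for later: how high is the barrier, from where is it counted, and how far does the number move when the level or the medium changes? Convention for these notes: the level is ωB97M-V/def2-TZVP//B3LYP-D3(BJ)/def2-SVP in the gas phase and the energies are given in electronic energy, unless something else is named; a barrier is counted from the reactant at its lowest located minimum. This step has a 31.8 kcal/mol barrier in electronic energy above the reactant at its lowest located minimum at ωB97M-V/def2-TZVP//B3LYP-D3(BJ)/def2-SVP in the gas phase.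

Now the starting point. Only one molecule stands on the left, so there are no two partners and no complex to count from. What does a count along the path itself give? Here the step has a 31.8 kcal/mol barrier in electronic energy above the minimum at the reactant end of the path at ωB97M-V/def2-TZVP//B3LYP-D3(BJ)/def2-SVP in the gas phase.

What do other levels make of the same saddle point? With the saddle point and the minima on both sides kept as optimised at B3LYP-D3(BJ)/def2-SVP, the barrier in electronic energy above the reactant at its lowest located minimum in the gas phase comes to 34.1 kcal/mol at B3LYP-D3(BJ)/def2-SVP, 30.3 kcal/mol at B3LYP-D3(BJ)/def2-TZVP, 33.4 kcal/mol at M06-2X/def2-TZVP, 38.0 kcal/mol at ωB97X-D/def2-SVP and 31.8 kcal/mol at ωB97M-V/def2-TZVP. Start with the basis set alone: going from B3LYP-D3(BJ)/def2-SVP to B3LYP-D3(BJ)/def2-TZVP//B3LYP-D3(BJ)/def2-SVP, in electronic energy in the gas phase, lowers the barrier, counted from the reactant at its lowest located minimum, by 3.8 kcal/mol. Now the functional and the basis set both change: going from B3LYP-D3(BJ)/def2-SVP to M06-2X/def2-TZVP//B3LYP-D3(BJ)/def2-SVP, in electronic energy in the gas phase, moves the barrier, counted from the reactant at its lowest located minimum, by 0.7 kcal/mol, which counts as about the same. Here the functional alone changes: going from B3LYP-D3(BJ)/def2-SVP to ωB97X-D/def2-SVP//B3LYP-D3(BJ)/def2-SVP, in electronic energy in the gas phase, raises the barrier, counted from the reactant at its lowest located minimum, by 3.9 kcal/mol.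

Last come the continuum models, two for each solvent. Going from the gas phase to a conductor-like polarizable continuum model of toluene at B3LYP-D3(BJ)/def2-SVP, in electronic energy, raises the barrier, counted from the reactant at its lowest located minimum, by 1.4 kcal/mol, and going from the gas phase to the SMD (solvation model based on density) continuum model of toluene at B3LYP-D3(BJ)/def2-SVP, in electronic energy, raises the barrier, counted from the reactant at its lowest located minimum, by 2.5 kcal/mol. The second solvent gets the same two models. Going from the gas phase to a conductor-like polarizable continuum model of acetonitrile at B3LYP-D3(BJ)/def2-SVP, in electronic energy, raises the barrier, counted from the reactant at its lowest located minimum, by 2.7 kcal/mol, and going from the gas phase to the SMD (solvation model based on density) continuum model of acetonitrile at B3LYP-D3(BJ)/def2-SVP, in electronic energy, raises the barrier, counted from the reactant at its lowest located minimum, by 4.0 kcal/mol.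

Where does the step lead? It leads to the alpha-oxoketene and carbon monoxide, as drawn. The path ends with a 17.2 kcal/mol reaction energy in electronic energy between the minima at the two ends of the path at ωB97M-V/def2-TZVP//B3LYP-D3(BJ)/def2-SVP in the gas phase. The same path has a 24.8 kcal/mol reaction energy in electronic energy between the minima at the two ends of the path at B3LYP-D3(BJ)/def2-SVP in the gas phase.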